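Bonds to make and break, by label, in `C/[N:4]=[N+:2](\C)[N-:3]c1c(F)c(F)c(F)c(F)c1F.Cl[C:5]#[CH:1]>>C[N:4]1[N:2](C)[N:3](c2c(F)c(F)c(F)c(F)c2F)[CH:1]=[C:5]1Cl`. The step drawn here, read from left to right, is a 1,3-dipolar cycloaddition of an azimine to an alkyne. Two bonds form: N4-C5 and N3-C1. No bond breaks as drawn. N4-N2, a double bond in the azimine, drops to a single bond, and C5-C1, a triple bond in the alkyne, drops to a double bond.

The azimine is a chain of three nitrogens. N4, at one end, carries a methyl group and is drawn double-bonded to N2, the middle nitrogen. N2 carries a second methyl group and the formal positive charge. N3, at the other end, is drawn with a single bond to N2 and carries the formal negative charge. It also bears a pentafluorophenyl group, a benzene ring with a fluorine on each of the five carbons not attached to N3.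

The alkyne has just two carbons: C5 bears the chlorine and C1 bears the hydrogen. The two ends of each partner therefore carry different substituents, and the drawn reaction pairs them in one particular way. The methyl-bearing nitrogen N4 meets the chlorine-bearing carbon C5, and the aryl-bearing nitrogen N3 meets the hydrogen-bearing carbon C1.

At the saddle point the reacting atoms N4, N2, N3, C1 and C5 form a ring of five atoms.

The product is drawn with no formal charges. Its new five-membered ring holds three nitrogens in a row, closed by the carbons C5 and C1, and each ring atom keeps its original substituent.

Gas phase, electronic energies, barriers from the separated molecules; the geometries come from B3LYP-D3(BJ)/def2-SVP. This step's barrier is 18.3 kcal/mol at B3LYP/def2-SVP and 9.4 kcal/mol at B3LYP-D3(BJ)/def2-SVP: it moves by -8.9 kcal/mol. The 255 steps of its class computed alike show -8.8 kcal/mol in the median for that change, eight of ten between -10.2 kcal/mol and -7.4 kcal/mol: this step lies inside that span. What to allow for on a next step of this class computed alike: 1.4 kcal/mol around the barrier at B3LYP/def2-SVP with the class's median added, as in eight of ten or more of these steps. On this step itself 18.3 kcal/mol with the median added gives 9.5 kcal/mol, 0.1 kcal/mol from the 9.4 kcal/mol at B3LYP-D3(BJ)/def2-SVP: within that allowance.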